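Let us start with what sits on the reacting atoms in `N#CC/[CH:1]=[S+:5]/[O-:9].COC(=O)[C:8]#[C:4]C(F)(F)F>>COC(=O)[C:8]1=[C:4](C(F)(F)F)[O:9][S:5][C@@H:1]1CC#N`. C1 carries one hydrogen and a methylene group that bears the cyano group. S5 is bonded to both C1 and O9, with a formal plus charge on sulfur and a formal minus charge on oxygen. Across the triple bond, C8 holds the methyl ester group and C4 holds the trifluoromethyl group. Two bonds form, C1-C8 and O9-C4, and the product has a ring of five atoms: C1, C8, C4, O9 and S5. C1-S5 drops to a single bond, and C8-C4 drops to a double bond.

As drawn, from left to right, this step is a 1,3-dipolar cycloaddition of a sulfine (a thiocarbonyl oxide) to an alkyne.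

At the saddle point the reacting atoms form a ring of five atoms. How high does that saddle point lie, and how far does the number differ from level to level? The saddle point and the minima on both sides are optimised at B3LYP-D3(BJ)/def2-SVP, and every other level we take here is a single point on those geometries. What follows is electronic energy at B3LYP-D3(BJ)/def2-SVP in the gas phase wherever nothing else is named, with each barrier counted from the separated molecules.

We begin with the geometry's own level, where the calculation gives a barrier in electronic energy above the separated molecules at B3LYP-D3(BJ)/def2-SVP in the gas phase that comes to 2.2 kcal/mol. The whole step comes to a -76.6 kcal/mol reaction energy in electronic energy between the separate, relaxed molecules of the two sides at B3LYP-D3(BJ)/def2-SVP in the gas phase.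

What does the saddle point cost at PBE0-D3(BJ)/def2-SVP? These single points yield a barrier in electronic energy above the separated molecules at PBE0-D3(BJ)/def2-SVP//B3LYP-D3(BJ)/def2-SVP in the gas phase that comes to 1.7 kcal/mol. From the other starting point there is a barrier in electronic energy above the complex of the two partners at PBE0-D3(BJ)/def2-SVP//B3LYP-D3(BJ)/def2-SVP in the gas phase that comes to 12.1 kcal/mol. Keep basis-set superposition in mind: with a double-zeta basis, partners that sit close use each other's basis functions, so the complex and the saddle point both come out a few kcal/mol too low relative to the separated molecules. For the whole step we now have a -83.9 kcal/mol reaction energy in electronic energy between the separate, relaxed molecules of the two sides at PBE0-D3(BJ)/def2-SVP//B3LYP-D3(BJ)/def2-SVP in the gas phase. As for the shift, in electronic energy in the gas phase, the change from B3LYP-D3(BJ)/def2-SVP to PBE0-D3(BJ)/def2-SVP//B3LYP-D3(BJ)/def2-SVP moves the barrier, counted from the separated molecules, by 0.5 kcal/mol, which counts as about the same.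

And what does the saddle point cost at ωB97X-D/def2-SVP? The single points there come to a barrier in electronic energy above the separated molecules at ωB97X-D/def2-SVP//B3LYP-D3(BJ)/def2-SVP in the gas phase that comes to 7.5 kcal/mol. The whole step stands at a -80.6 kcal/mol reaction energy in electronic energy between the separate, relaxed molecules of the two sides at ωB97X-D/def2-SVP//B3LYP-D3(BJ)/def2-SVP in the gas phase. Set beside the geometry's own level, in electronic energy in the gas phase, the change from B3LYP-D3(BJ)/def2-SVP to ωB97X-D/def2-SVP//B3LYP-D3(BJ)/def2-SVP raises the barrier, counted from the separated molecules, by 5.3 kcal/mol.

Last on the board, what does the same saddle point cost at ωB97X-D/6-311+G(d,p)? We get a barrier in electronic energy above the separated molecules at ωB97X-D/6-311+G(d,p)//B3LYP-D3(BJ)/def2-SVP in the gas phase that comes to 10.5 kcal/mol. For the whole step the calculation has a -71.0 kcal/mol reaction energy in electronic energy between the separate, relaxed molecules of the two sides at ωB97X-D/6-311+G(d,p)//B3LYP-D3(BJ)/def2-SVP in the gas phase. Once again we ask for the shift, and in electronic energy in the gas phase, the change from B3LYP-D3(BJ)/def2-SVP to ωB97X-D/6-311+G(d,p)//B3LYP-D3(BJ)/def2-SVP raises the barrier, counted from the separated molecules, by 8.3 kcal/mol. Outside that comparison, for steps of this kind the more reliable ωB97M-V/def2-TZVP puts the reaction energy about 7 kcal/mol higher than ωB97X-D/6-311+G(d,p) does, which would make it about -64 kcal/mol for this step. ωB97M-V/def2-TZVP also gives this step a barrier of 13.1 kcal/mol above the separated molecules.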